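`C[C@H:1]1[CH:3]=[C:5](c2cccc(Cl)c2)[CH2:6][N:2]=[N:9]1`

The bonds to break are C1-N9 and C6-N2, and I read them off the step as drawn: `C[C@H:1]1[CH:3]=[C:5](c2cccc(Cl)c2)[CH2:6][N:2]=[N:9]1>>C/[CH:1]=[CH:3]\[C:5](c1cccc(Cl)c1)=[CH2:6].[N:2]#[N:9]`. That is my whole list of breaks. No bond forms between atoms that were apart. Four more bonds change their order. C1-C3 rises to a double bond. C5-C6 rises to a double bond. C3-C5 drops to a single bond. N2-N9 rises to a triple bond.

I check the ring next. The reactant has a ring of six atoms. I walk it by label: C1, C3, C5, C6, N2, N9, and back to C1. C1 carries the methyl group and one hydrogen. C3 carries one hydrogen. C5 carries the chlorophenyl group. C6 is a methylene carbon. N2 is tied to the ring carbon C6 through C6-N2, and N9 is tied to C1 through C1-N9.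

The step drawn here, read from left to right, is a retro-Diels-Alder loss of dinitrogen from a 3,6-dihydropyridazine to a diene.

The two nitrogen atoms leave as `N#N`. The four ring carbons stay behind in `C=C(/C=C\C)c1cccc(Cl)c1`.

I write down what is open. Where on the path does the transition state lie? How high does it stand? Do C1-N9 and C6-N2 change together or one after the other? What energy separates the two ends of the path?

I commit to a method. I follow the two breaking bonds along the path, by length and by bond order. The bond orders are of Wiberg's kind, in the IAO basis. Energies come in as well. Unless something else is named, an energy here is an electronic energy at B3LYP-D3(BJ)/def2-SVP in the gas phase, and a barrier is counted from the minimum at the reactant end of the path.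

I start on the reactant side and read C1-N9 and C6-N2 there. 1% into the stretch of the path in which the bonds change, the electronic energy at B3LYP-D3(BJ)/def2-SVP in the gas phase stands at 3.2 kcal/mol above the minimum at the reactant end of the path; C1-N9 is 1.57 Å long (bond order 0.88), C6-N2 is 1.54 Å long (0.92).

Next I want the top of the climb. Where is it? The transition state comes at 32% of the stretch of the path in which the bonds change. I read the same two bonds at that spot. 32% into the stretch of the path in which the bonds change, the electronic energy at B3LYP-D3(BJ)/def2-SVP in the gas phase stands at 12.7 kcal/mol above the minimum at the reactant end of the path; C1-N9 is 1.90 Å long (bond order 0.53), C6-N2 is 1.82 Å long (0.59).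

Height comes now. The climb comes out as a 12.7 kcal/mol barrier in electronic energy above the minimum at the reactant end of the path at B3LYP-D3(BJ)/def2-SVP in the gas phase. Beside it I set a 16.2 kcal/mol barrier in electronic energy above the minimum at the reactant end of the path at ωB97M-V/def2-TZVP//B3LYP-D3(BJ)/def2-SVP in the gas phase. Judged by how far the bond changes have come, the transition state is central.

Now the order of the two breaks. I hold C1-N9 against C6-N2 at the saddle point. At the transition state, C1-N9 and C6-N2 are about equally far along. I want the run of each bond over the stretch too. C1-N9 reaches half of its change at 36% of the stretch of the path in which the bonds change, and C6-N2 reaches half of its change at 39% of that stretch. How many stages does the change take? Along the path the bonds change in one stage.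

One stop remains. I go past the top and look at C1-N9 and C6-N2 once more, close to where the stretch runs out. 97% into the stretch of the path in which the bonds change, the electronic energy at B3LYP-D3(BJ)/def2-SVP in the gas phase stands at 17.5 kcal/mol below the minimum at the reactant end of the path; C1-N9 is 2.50 Å long (bond order 0.05), C6-N2 is 2.47 Å long (0.06). The point at 97% of that stretch is not the path's end: its energy stands 14.0 kcal/mol above the minimum at the product end of the path. The calculation closes with a reaction energy in electronic energy between the minima at the two ends of the path at B3LYP-D3(BJ)/def2-SVP in the gas phase that comes to -31.5 kcal/mol.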